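I look at the drawing first: `c1(CCCl)c([nH:8][c:6](=[O:3])n([C@H]2C[C@@H]([C@H](O2)CCl)O)c1)=O.[OH2:1]>>[c:6]1([OH:3])[n:8]c(c(CCCl)cn1[C@H]1C[C@H](O)[C@H](O1)CCl)=O.[OH2:1]`. The forecaster thought of one water molecule as a bridge between N8 and O3. It pictured O1 taking H8 from N8 and handing H1 to O3. The forecaster was given the structures, the bonds that change, the method and what was asked, but no number.

I read the structures for myself. In the substrate N8 carries H8, and C6 is bonded to N8 and carries O3 as a carbonyl oxygen. In the water O1 carries H1. In the product O3 carries the former H1, and the former H8 sits on O1. The chloroethyl group and the chloromethyl group on the sugar stand unchanged on both sides. Two bonds break, N8-H8 and H1-O1. Two bonds form, O3-H1 and H8-O1. What happens here is a proton shift from a nitrogen to the oxygen of the carbonyl group beside it, with water carrying the proton.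

Now the height. The forecaster reasoned that the bridge would give a lower barrier than a direct shift. It reasoned that the step would be uphill in the gas phase. The forecaster thought the ring would give up its amide-type character in the product. The product would put a hydroxyl group on C6 and an imine-like arrangement at N8, and the forecaster judged that arrangement less stable. The forecaster concluded that the barrier should exceed the reaction energy by a margin.

Now the geometry. The forecaster reasoned that an uphill step would have a late transition state. It expected O3 to be a reasonably good proton acceptor and the new oxygen-hydrogen bond to be strong. So H1 should be substantially transferred to O3. The N8-H8 bond should be clearly stretched. The forecaster pictured both protons as shared.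

I turn to the calculation. The energies and structures rest on OrbMol v2, which is a neural network potential. The potential imitates ωB97M-V/def2-TZVPD. A small network taught on like steps at the potential's target DFT level corrected each electronic energy. I fix the terms for the energies: counting starts at the complex of both partners, in gas-phase electronic energy. The step as a whole comes with an energy change of 13.7 kcal/mol, from one end of the path to the other, where the products remain together as one complex. For the climb I find a barrier of 21.9 kcal/mol. The blind forecast of 29.0 kcal/mol for the barrier lies 7.1 kcal/mol over the calculated value. The start is one located arrangement of the partners, in one conformer, which need not be the lowest.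

Next, the bonds themselves. Wiberg bond orders stem from GFN2-xTB. The saddle point has O3-H1 with a bond order of 0.38 in the transition structure and H8-O1 with a bond order of 0.54. For the two bonds that break I have N8-H8 with a bond order of 0.32 and H1-O1 with a bond order of 0.45. Around C6 I have N8-C6 with a bond order of 1.36 and C6-O3 with a bond order of 1.33.

Now the distances. On the reactant side I have an N8-H8 separation of 1.02 Å in the path's first minimum and H1-O1 at 0.97 Å at the path's start. On the product side I have O3-H1 measuring 1.00 Å in the path's last minimum and H8-O1 at 0.98 Å at the product end. At the transition state the two bonds on O1 come out as H1-O1 at 1.20 Å in the transition structure and H8-O1 at 1.16 Å at the saddle. I go to O3 next and find O3-H1 measuring 1.23 Å at the transition state. The forecast of 1.17 Å for O3-H1 is 0.06 Å shorter than the calculated value. One bond remains, the one on N8. Here the saddle point has N8-H8 of length 1.36 Å at the transition state. The forecast of 1.30 Å for N8-H8 is 0.06 Å shorter than the calculated value. The electronic energies include no zero-point energy, while a hydrogen moves in this step.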